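`Br[c:2]1[n:8][n:6][cH:3][n:1][n:4]1.CO[C:7]#[CH:10]`

C2-C10 and C3-C7 are the two bonds I have to make in `Br[c:2]1[n:8][n:6][cH:3][n:1][n:4]1.CO[C:7]#[CH:10]>>CO[C:7]1=[CH:10][C@:2]2(Br)[N:8]=[N:6][C@H:3]1[N:1]=[N:4]2`. I look for a bond to break outright and find none: every atom of both reactants stays in the product. The step drawn here, read from left to right, is a Diels-Alder reaction of an azine with an alkyne.

Now I read the rest off the drawing. The six-membered ring runs C2, N8, N6, C3, N1, N4. Bromine is bonded to C2 and hydrogen to C3. In the alkyne, C7 carries the methoxy group and C10 carries hydrogen. So C10 goes to the bromine-bearing carbon, and C7 goes to C3. C2 and C3 become the bridgeheads of the bicyclic product. C2-N4, C2-N8, N1-C3 and N6-C3 each drop to a single bond. N4-N1 and N8-N6 each rise to a double bond. C10-C7 is a triple bond on the left and a double bond on the right.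

The drawing stops there. How high is the saddle point of this step? How far does that height differ from level to level? And what energy lies between the two sides?

I take the saddle point and the minima on both sides as optimised at B3LYP-D3(BJ)/def2-SVP. Every other level is a single point on those structures. What follows is electronic energy at B3LYP-D3(BJ)/def2-SVP in the gas phase, with each barrier counted from the separated molecules, wherever nothing else is named.

I begin with the geometry's own level, where the calculation finds a barrier that comes to 12.3 kcal/mol in electronic energy above the separated molecules at B3LYP-D3(BJ)/def2-SVP in the gas phase. The next single point yields a barrier that comes to 12.5 kcal/mol in electronic energy above the separated molecules at M06-2X/6-31G(d)//B3LYP-D3(BJ)/def2-SVP in the gas phase. The remaining single point yields a barrier that comes to 19.3 kcal/mol in electronic energy above the separated molecules at ωB97X-D/def2-TZVP//B3LYP-D3(BJ)/def2-SVP in the gas phase.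

Now the two ends of the step. I start again at the geometry's own level and note a reaction energy that comes to -48.3 kcal/mol in electronic energy between the separate, relaxed molecules of the two sides at B3LYP-D3(BJ)/def2-SVP in the gas phase. The next single point brings a reaction energy that comes to -52.9 kcal/mol in electronic energy between the separate, relaxed molecules of the two sides at M06-2X/6-31G(d)//B3LYP-D3(BJ)/def2-SVP in the gas phase. The remaining one brings a reaction energy that comes to -46.8 kcal/mol in electronic energy between the separate, relaxed molecules of the two sides at ωB97X-D/def2-TZVP//B3LYP-D3(BJ)/def2-SVP in the gas phase.

Back to the saddle point. I set each barrier against the geometry's own level and keep the same order. From B3LYP-D3(BJ)/def2-SVP to M06-2X/6-31G(d)//B3LYP-D3(BJ)/def2-SVP the barrier, counted from the separated molecules, moves by 0.2 kcal/mol: the two values count as about the same; both barriers are in electronic energy in the gas phase. One level remains. From B3LYP-D3(BJ)/def2-SVP to ωB97X-D/def2-TZVP//B3LYP-D3(BJ)/def2-SVP the barrier, counted from the separated molecules, rises by 7.0 kcal/mol; both barriers are in electronic energy in the gas phase.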